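`C[Si:2](C)(C)[C@@H:4]1[CH:3]=[CH:7][CH:1]=[C:9]1F>>C[Si:2](C)(C)[C@H:3]1[CH:4]=[C:9](F)[CH:1]=[CH:7]1`

`C[Si:2](C)(C)[C@H:4]1[CH:3]=[CH:7][CH:1]=[C:9]1[N+](=O)[O-]>>C[Si:2](C)(C)[C@@H:3]1[CH:4]=[C:9]([N+](=O)[O-])[CH:1]=[CH:7]1`

Each of the two reactions drawn here, read from left to right, is a [1,5]-sigmatropic shift of a silyl group around a cyclopentadiene ring.

Same in both: a five-membered carbon ring, C4, C3, C7, C1, C9, with a trimethylsilyl group attached through Si2 to C4. C4 is the one saturated ring carbon and also carries a hydrogen. The drawn double bonds are C3-C7 and C1-C9, so each reactant is a substituted cyclopentadiene with silicon on the saturated carbon. The same changes happen in both reactions. Si2-C3 forms and Si2-C4 breaks, taking the silyl group across to the neighbouring ring carbon. C4-C9 and C7-C1 each rise to a double bond; C3-C7 and C1-C9 each drop to a single bond.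

The one group that differs sits on C9: a fluorine atom in the fluoro member, a nitro group in the nitro member. C9 is bonded to C4, so the group stands next to the carbon whose bond to silicon breaks. C4 lies between C9 and C3, and no bond to silicon forms or breaks at C9 itself. Each product is an isomer of its reactant: a cyclopentadiene with the silyl group on C3, now the saturated ring carbon, and the varied group still on C9.

Both members' barriers are counted from the reactant at its lowest located minimum; the kind of energy and the medium stay the same throughout: electronic energy, in the gas phase; a gap is called only where it is larger than 1.0 kcal/mol; each structure is the one optimised at B3LYP-D3(BJ)/def2-SVP, whatever the level of its energy.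

At B3LYP-D3(BJ)/def2-SVP one finds a barrier of 16.8 kcal/mol for the fluoro member and of 13.6 kcal/mol for the nitro member; the nitro member's is the lower by 3.2 kcal/mol.

The barriers at ωB97M-V/def2-TZVP are 15.0 kcal/mol for the fluoro member and 11.4 kcal/mol for the nitro member: the two lie 3.6 kcal/mol apart, and the nitro member has the lower barrier.

The barriers move by -1.8 kcal/mol for the fluoro member and by -2.2 kcal/mol for the nitro member between B3LYP-D3(BJ)/def2-SVP and ωB97M-V/def2-TZVP; the gap between the two, counted as the nitro member's barrier less the fluoro member's, changes from -3.2 kcal/mol to -3.6 kcal/mol, by 0.4 kcal/mol.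

For the 132 pairs counted in this class, which 107 reactions make up, a barrier's move has a median size of 1.8 kcal/mol, a gap's move one of 0.6 kcal/mol, and eight of ten gaps move by no more than 1.0 kcal/mol; of the 98 pairs whose gap is called at B3LYP-D3(BJ)/def2-SVP, the order is kept at ωB97M-V/def2-TZVP by 96, turned round by none and too close to call for 2; this pair is among those counted.

When a further pair of the class is taken up, take the gap at B3LYP-D3(BJ)/def2-SVP as the estimate of the gap at ωB97M-V/def2-TZVP, usually to within 1.0 kcal/mol; the barriers themselves move at least twice as far: 1.8 kcal/mol in the median against 0.6 kcal/mol; what is counted is how the change of level carries through a pair, not the error of either level.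

This pair's own move of the gap, 0.4 kcal/mol, lies within the 1.0 kcal/mol of eight in ten; the order of the two holds, with the nitro member the lower at B3LYP-D3(BJ)/def2-SVP as at ωB97M-V/def2-TZVP.

How often such an estimate holds was counted on some computed cases of the class; for further cases it may hold less often.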